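How high is the barrier for this hydrogen shift on palladium? Start with the step itself: `[Pd:4]([C@@H:1]([CH2:3]c1c([C@@H]2OCCN2C(C)=O)cccc1)C(=O)OC)([Br:6])<-[C:5]1N(C=CN1c1c(cccc1C(C)C)C(C)C)c1c(C(C)C)cccc1C(C)C>>[PdH:4]<-1(<-[CH:3](=[CH:1]1C(=O)OC)c1ccccc1[C@@H]1OCCN1C(C)=O)([Br:6])<-[C:5]1N(c2c(C(C)C)cccc2C(C)C)C=CN1c1c(cccc1C(C)C)C(C)C`

Arrows in the drawing mark ligand atoms that lend electrons to the metal, and neighbouring carbons with arrows are held side-on as one unit. At the start Pd4 holds a bis(diisopropylphenyl) imidazolylidene carbene and bromide. Pd4 also bonds to C1, which carries a methyl ester, and C3 next to it carries an aryl ring with an oxazolidine ring bearing an acetyl group on the neighbouring ring carbon. The ester stays on C1 and the aryl ring stays on C3 throughout the step. At the start H3 and C3 are held by Pd4 in an agostic contact, which the drawing omits. What happens here is the loss of a beta hydrogen from a palladium alkyl to the metal. By the drawing, Pd4-H3 forms, and C3-H3 breaks; C3 joins Pd4 as part of the bound alkene. The energies and structures rest on the neural network potential OrbMol v2. At the start C1 stands across Pd4 from C5, at the end the former H3 from Br6, and no rearranged form was computed.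

The forecaster had the structures, the kind of step and a remark on the starting form, and no number. It reasoned that the agostic contact had already paid much of the cost of opening a site, leaving a short slide of H3 from C3 onto the metal with little movement of the heavy atoms. It took C1 opposite the carbene as two strong donors sharing one axis, a strain that would weaken the hold on C1 and favour turning the alkyl into a side-on alkene, and it thought bromide, a weak donor opposite the hydrogen, would accommodate the forming hydride. It weighed the ester on C1 as strengthening the bond from the metal to that carbon and raising the barrier a little, offset by the aryl on C3, which would let the developing alkene conjugate and would weaken C3-H3 a little. It treated the diisopropylphenyl wings as little obstacle to a change lying nearly in-plane, and the oxazolidine on the aryl as mostly a spectator. From all this it settled on a low barrier and a saddle point late in hydrogen transfer, with the hydrogen almost as near the metal as in a finished hydride and C3-H3 clearly stretched.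

Now the calculation. OrbMol v2 aims to copy ωB97M-V/def2-TZVPD, and a small network trained at that level on similar steps corrected its electronic energies. Zero-point energy is missing from the electronic energies, and a hydrogen moves in this step. Gas-phase electronic energy is meant, measured from the starting minimum. This step has a barrier that comes to 2.6 kcal/mol. A single initial conformer stands behind the barrier. The guess of 5.0 kcal/mol for the barrier came out 2.4 kcal/mol too high. End minus start is -0.6 kcal/mol, too little to call one the lower. In one direction, forward or back, the barrier lies near the method's error.

The migrating hydrogen comes first. C3-H3 is 1.23 Å at the start and 1.67 Å at the saddle point. On C3-H3 in the transition state the forecaster said 1.50 Å, which is 0.17 Å too short. At the saddle point Pd4-H3 is 1.55 Å, at the end 1.53 Å. On Pd4-H3 in the transition structure the forecaster offered 1.60 Å, which is 0.05 Å too long.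

Next, the heavy atoms. Pd4-C3 is 2.27 Å at the start and 2.24 Å in the transition state. Pd4-C1 reads 2.13 Å at the saddle point, against 2.04 Å at the start and 2.23 Å at the end. C1-C3 is 1.48 Å at the start, 1.41 Å at the transition state and 1.37 Å at the end. Pd4-Br6 passes from 2.44 Å at the start to 2.49 Å at the transition state and to 2.55 Å at the end. At the saddle point Pd4-C5 measures 2.02 Å; it is 2.06 Å at the start and 1.99 Å at the end. At the saddle point the angle C5-Pd4-H3 is 88°, at the end 80°. At the end the two groups on the bound alkene stand on opposite sides of the double bond. The remaining steps of the cycle were not calculated.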